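The bonds to be made in `[CH:8]#[N+:5][CH2-:2].C[C:9]#[C:1]C1CCCC1>>C[C:9]1=[C:1](C2CCCC2)[CH:8]=[N:5][CH2:2]1` are C8-C1 and C2-C9. As drawn, from left to right, this step is a 1,3-dipolar cycloaddition of a nitrile ylide to an alkyne. The nitrile ylide is a chain of three heavy atoms: C8, which bears one hydrogen, is drawn with a triple bond to N5, the atom with the formal positive charge, and N5 is joined by a single bond to C2, a methylene end with the formal negative charge. The alkyne is internal: C1 carries a cyclopentyl group and C9 carries a methyl group. No bond is drawn as breaking. The product is a neutral five-membered ring of C9, C1, C8, N5 and C2, closed by the two new bonds. In place of the two triple bonds, the ring has a C1-C9 double bond and a carbon-nitrogen double bond from C8 to N5, and C2 is now a ring methylene with no formal charge. On geometries from B3LYP-D3(BJ)/def2-SVP throughout: electronic energies in the gas phase, with barriers from the complex of the two partners. 15.0 kcal/mol at B3LYP-D3(BJ)/def2-SVP, 15.5 kcal/mol at B3LYP-D3(BJ)/def2-TZVP: this step's barrier moves by +0.5 kcal/mol between the two. In its class 61 steps are computed alike, median move +0.4 kcal/mol; the middle eight tenths reach from -0.1 kcal/mol to +0.6 kcal/mol: this step lies inside that span. A small median move, +0.4 kcal/mol: the allowance is what to mind; the class's median added to the barrier at B3LYP-D3(BJ)/def2-SVP estimates the barrier at B3LYP-D3(BJ)/def2-TZVP for a next step computed alike, 0.5 kcal/mol being the allowance: it held in eight of ten or more of these steps. Left as they are, this step's two barriers are 0.5 kcal/mol apart; the sum with the median, 15.4 kcal/mol, is 0.1 kcal/mol off, within the allowance. This step is itself among the 61 steps counted.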